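Bonds to make and break in `C[C:2]#[N+:8][N-:5]c1ccccc1.Br[C:4]#[CH:1]>>C[c:2]1[n:8][n:5](-c2ccccc2)[c:4](Br)[cH:1]1`: C2-C1 and N5-C4 are made, and no bond is broken outright. As drawn, from left to right, this step is a 1,3-dipolar cycloaddition of a nitrile imine to an alkyne.

The nitrile imine `C[C:2]#[N+:8][N-:5]c1ccccc1` is a chain of three reacting atoms: C2, N8 and N5. C2 carries a methyl group and is triple-bonded to N8, which bears the formal positive charge. N5 bears the formal negative charge and carries a phenyl ring. The alkyne `Br[C:4]#[CH:1]` has its triple bond between C1 and C4: C1 carries a hydrogen and C4 carries bromine. The new bonds join the methyl-bearing carbon to the hydrogen-bearing carbon, and the phenyl-bearing nitrogen to the bromine-bearing carbon. The product `C[c:2]1[n:8][n:5](-c2ccccc2)[c:4](Br)[cH:1]1` is a neutral five-membered ring with no formal charges, running C2, N8, N5, C4, C1. C2-N8 and C1-C4, drawn triple in the reactants, are ring bonds in it. Phenyl and bromine stand on adjacent ring atoms.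

Each barrier stands above the separated molecules; one level serves throughout, B3LYP-D3(BJ)/def2-SVP, and the energies are electronic; the geometries are those optimised in the gas phase, and a solvent model enters by single-point energies on them. From the gas phase to a conductor-like polarizable continuum model of acetonitrile this step's barrier goes from 3.6 kcal/mol to 4.5 kcal/mol; the shift with the change of medium is +0.9 kcal/mol. Looking at all 341 counted steps of this class, eight of ten shifts lie from +1.3 kcal/mol to +3.1 kcal/mol, around a median of +2.1 kcal/mol; this step, itself counted, lies below that span. Should a further step of the class come up, add 2.1 kcal/mol to the value in the gas phase, and the result estimates that step's barrier in the conductor-like model of acetonitrile; the margin on that is 1.0 kcal/mol, the span's greatest distance from the median; the margin takes up the spread of the shift: how near a continuum model comes to a real solvent is another matter. On the present step 3.6 kcal/mol plus 2.1 kcal/mol comes out at 5.7 kcal/mol; computed in the conductor-like model of acetonitrile, the barrier is 4.5 kcal/mol; the gap, 1.2 kcal/mol, lies outside the margin; with nothing added the gap would be 0.9 kcal/mol: on this step the rule does worse than leaving the barrier as it is.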